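I have two molecules in front of me, and they can join in two ways. One is `COc1cccc(C[C:9]#[CH:6])c1`, the other `C[S:4][OH:5]`. The ring-bearing molecule ends in a carbon-carbon triple bond: C6 carries a single hydrogen, and C9 carries the methylene link to the ring with its methoxy group. In the partner, S4 carries a methyl group and O5, and O5 carries H5.

The sulfur has to land on one end of the triple bond, and H5 on the other. That is the fork. One way is drawn here: `COc1cccc(C[C:9]#[CH:6])c1.C[S:4][OH:5]>>COc1cccc(C[C:9](=[CH2:6])[S@@:4](C)=[O:5])c1`. In it, C9-S4 forms, C6-H5 forms and O5-H5 breaks. The product is `[CH2:6]=[C:9](Cc1cccc(OC)c1)[S@@:4](C)=[O:5]`, with sulfur on the carbon that holds the chain and a methylene end at C6. I call this the sulfur at more substituted carbon path.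

The rival swaps the two carbons. Here C6-S4 forms, C9-H5 forms and O5-H5 breaks. The product is `COc1cccc(C/[CH:9]=[CH:6]/[S@:4](C)=[O:5])c1`, with sulfur on C6 and the former H5 on C9. I call this the sulfur at less substituted carbon path. Each path makes two bonds and breaks one, and the sulfur keeps its oxygen.

So the questions are clear. How far has each new bond come at each transition state? How high is each barrier? Which path does the calculation favour? What tells the two transition states apart? I take them in turn.

I need a measure of progress, and I fix it now: the bond orders are of Wiberg's kind, in the IAO basis, at B3LYP-D3(BJ)/def2-SVP.

I begin with the sulfur at more substituted carbon path. The optimised structure has 1.46 Å for C6-H5 and 2.37 Å for C9-S4 and 1.15 Å for O5-H5 at the transition state of the sulfur at more substituted carbon path. As for progress, C6-H5 stands at 37% of its change in bond order. Beside it, C9-S4 stands at 46% of its change in bond order.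

Now I turn to the sulfur at less substituted carbon path. Its saddle point has 1.46 Å for C9-H5 and 2.34 Å for C6-S4 and 1.16 Å for O5-H5 at the transition state of the sulfur at less substituted carbon path. Again I read the progress: C9-H5 stands at 36% of its change in bond order. Beside it, C6-S4 stands at 46% of its change in bond order.

Energies are next, and I pin down the convention: unless something else is named, barriers are counted from the separated molecules and given in electronic energy, in the gas phase, at ωB97M-V/def2-TZVP//B3LYP-D3(BJ)/def2-SVP. Both paths start from the same two molecules. In the calculation, from the sulfur at more substituted carbon path to the sulfur at less substituted carbon path the barrier in electronic energy above the separated molecules at ωB97M-V/def2-TZVP//B3LYP-D3(BJ)/def2-SVP in the gas phase goes up by 6.1 kcal/mol, from 9.4 kcal/mol to 15.5 kcal/mol. I can commit to the verdict now: the sulfur at more substituted carbon path is favoured over the sulfur at less substituted carbon path, of the paths computed.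

Next I set the two transition states side by side. The two paths are about the same in the O5-H5 distance and the share of its change in bond order that O5-H5 has made, all at the transition state. How does the breaking bond stand against the new bond to H5 on each path? At the transition state of the sulfur at more substituted carbon path, O5-H5 and C6-H5 are about equally far along, and O5-H5 and C9-H5 are about equally far along at the transition state of the sulfur at less substituted carbon path.

Do the two products differ in energy? Computed from the relaxed molecules, the reaction energy in electronic energy between the separate, relaxed molecules of the two sides at ωB97M-V/def2-TZVP//B3LYP-D3(BJ)/def2-SVP in the gas phase on the sulfur at more substituted carbon path, -32.6 kcal/mol, and that on the sulfur at less substituted carbon path, -32.5 kcal/mol, are about the same.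

One check remains. What do the barriers look like at the level used for the geometries? The barrier in electronic energy above the separated molecules at B3LYP-D3(BJ)/def2-SVP in the gas phase on the sulfur at more substituted carbon path, 2.9 kcal/mol, is lower than that on the sulfur at less substituted carbon path, 9.7 kcal/mol.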